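Which bonds have to be made and broken in `CCC[C:6](CCC)=[CH:3][CH2:4][N:5]=[N+:9]=[N-:2]>>CCC[C:6](CCC)([CH:3]=[CH2:4])[N:2]=[N+:9]=[N-:5]`? N2-C6 forms and N5-C4 breaks. As drawn, from left to right, this step is a [3,3]-sigmatropic shift of an allylic azide (Winstein rearrangement). Take the left side: what do you have there? It is an open chain with an azide group at one end. C4 is a methylene carbon bonded to N5, and the azide runs N5, N9, N2, with the formal plus charge on N9 and the formal minus charge on N2. C4 is bonded to C3, which carries one hydrogen, and C3 is double-bonded to C6. C6 has no hydrogen, and its two remaining bonds go to two propyl chains. Now the right side: what do you find at C6? It has four single bonds, to the two propyl chains, to C3 and to N2. C3-C6 drops to a single bond. C4-C3 rises to a double bond, and you get a vinyl group with C4 as its methylene end. And the azide? N2, the free end on the left, is bonded to carbon on the right, and N5 is the free end there, with the formal minus charge.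

Only the level of the energy changes: the geometries are those of B3LYP-D3(BJ)/def2-SVP; reaction energies are differences between the reactant and the product, each at its lowest located minimum; the energies are electronic, in the gas phase. This step's reaction energy is 0.4 kcal/mol at B3LYP-D3(BJ)/def2-SVP and -0.3 kcal/mol at ωB97M-V/def2-TZVP: a shift of -0.7 kcal/mol; the reaction energy's sign turns between the two levels. Among the 108 steps counted for this class, the median shift is -1.6 kcal/mol and eight of ten fall between -2.5 kcal/mol and -0.5 kcal/mol; among those counted, this step lies inside that span. On a further step of the class, its reaction energy at B3LYP-D3(BJ)/def2-SVP less 1.6 kcal/mol stands for the one at ωB97M-V/def2-TZVP, with a margin of 1.1 kcal/mol, as far as that span reaches from the median; such a margin covers the move from one level to the other and says nothing of the error left at the second. Worked on this step, 0.4 kcal/mol less 1.6 kcal/mol makes -1.2 kcal/mol, against -0.3 kcal/mol at ωB97M-V/def2-TZVP; 0.9 kcal/mol apart, inside the margin.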